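`C[C:5](=[O:9])[N:4](C)[SiH2:1]c1cccc([N+](=O)[O-])c1`

A: The two bonds to name are Si1-O9 and Si1-N4, in this step: `C[C:5](=[O:9])[N:4](C)[SiH2:1]c1cccc([N+](=O)[O-])c1>>C/[C:5]([O:9][SiH2:1]c1cccc([N+](=O)[O-])c1)=[N:4]\C`.

B: Which way does each one go?

A: Si1-O9 forms and Si1-N4 breaks, so the silyl group passes from N4 to O9. C5 stands between those two atoms: N4-C5 rises to a double bond and C5-O9 drops to a single bond.

B: What do we call it?

A: As drawn, from left to right, this step is a 1,3-shift of a silyl group from nitrogen to oxygen.

B: Then two questions stay open. How high is the barrier for this shift, and how far does that number differ from level to level? The reaction energy belongs in the same questions.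

A: We need a reference first. For the energies, here the level is B3LYP-D3(BJ)/def2-SVP in the gas phase, energies are told in electronic energy and a barrier is measured from the reactant at its lowest located minimum, save where something else is named. The optimised structures of the saddle point and of the minima on both sides also come from B3LYP-D3(BJ)/def2-SVP, and each other level is a single point on those structures.

B: What stands at that reference?

A: The calculation gives a barrier that comes to 13.8 kcal/mol above the reactant at its lowest located minimum, in electronic energy at B3LYP-D3(BJ)/def2-SVP in the gas phase. For the two ends of the step there is a 5.0 kcal/mol reaction energy between the reactant and the product, each at its lowest located minimum, in electronic energy at B3LYP-D3(BJ)/def2-SVP in the gas phase.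

B: Take B3LYP/6-31G(d) next. What does the step show there?

A: Single points on the same geometries yield a barrier that comes to 12.6 kcal/mol above the reactant at its lowest located minimum, in electronic energy at B3LYP/6-31G(d)//B3LYP-D3(BJ)/def2-SVP in the gas phase. The two ends then stand at a 3.5 kcal/mol reaction energy between the reactant and the product, each at its lowest located minimum, in electronic energy at B3LYP/6-31G(d)//B3LYP-D3(BJ)/def2-SVP in the gas phase. As for the shift, in electronic energy in the gas phase, the change from B3LYP-D3(BJ)/def2-SVP to B3LYP/6-31G(d)//B3LYP-D3(BJ)/def2-SVP lowers the barrier, counted from the reactant at its lowest located minimum, by 1.2 kcal/mol.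

B: Now another functional and another basis set: what of M06-2X/6-311+G(d,p)?

A: Here the step has a barrier that comes to 15.0 kcal/mol above the reactant at its lowest located minimum, in electronic energy at M06-2X/6-311+G(d,p)//B3LYP-D3(BJ)/def2-SVP in the gas phase. Its two ends show a 5.0 kcal/mol reaction energy between the reactant and the product, each at its lowest located minimum, in electronic energy at M06-2X/6-311+G(d,p)//B3LYP-D3(BJ)/def2-SVP in the gas phase. On the shift, in electronic energy in the gas phase, the change from B3LYP-D3(BJ)/def2-SVP to M06-2X/6-311+G(d,p)//B3LYP-D3(BJ)/def2-SVP raises the barrier, counted from the reactant at its lowest located minimum, by 1.2 kcal/mol.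

B: The last two levels share one functional and differ in basis set. Begin with ωB97X-D/def2-SVP.

A: Single points on those geometries come out with a barrier that comes to 13.6 kcal/mol above the reactant at its lowest located minimum, in electronic energy at ωB97X-D/def2-SVP//B3LYP-D3(BJ)/def2-SVP in the gas phase. Between the ends lies a 6.5 kcal/mol reaction energy between the reactant and the product, each at its lowest located minimum, in electronic energy at ωB97X-D/def2-SVP//B3LYP-D3(BJ)/def2-SVP in the gas phase. For the shift, in electronic energy in the gas phase, the change from B3LYP-D3(BJ)/def2-SVP to ωB97X-D/def2-SVP//B3LYP-D3(BJ)/def2-SVP moves the barrier, counted from the reactant at its lowest located minimum, by 0.2 kcal/mol: the two values count as about the same.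

B: And ωB97X-D/def2-TZVP?

A: The same structures carry a barrier that comes to 12.6 kcal/mol above the reactant at its lowest located minimum, in electronic energy at ωB97X-D/def2-TZVP//B3LYP-D3(BJ)/def2-SVP in the gas phase. The ends of the step have a 5.0 kcal/mol reaction energy between the reactant and the product, each at its lowest located minimum, in electronic energy at ωB97X-D/def2-TZVP//B3LYP-D3(BJ)/def2-SVP in the gas phase. Finally, in electronic energy in the gas phase, the change from B3LYP-D3(BJ)/def2-SVP to ωB97X-D/def2-TZVP//B3LYP-D3(BJ)/def2-SVP lowers the barrier, counted from the reactant at its lowest located minimum, by 1.2 kcal/mol.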